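Let us put the step on the board: `COC(=O)[C:4]1([C:5](=[O:1])[N-:7][Cl:2])CC1>>COC(=O)[C:4]1([N:7]=[C:5]=[O:1])CC1.[Cl-:2]`. Reading the drawing, C4-N7 forms, C4-C5 breaks and N7-Cl2 breaks, and C5-N7 rises to a double bond. The three-membered carbon ring and the ester group are drawn alike on both sides. On the left the negative charge stands on N7, and on the right it has gone off with the chloride ion, while C5 ends up bonded to N7 and O1.

The step drawn here, read from left to right, is a Hofmann rearrangement of an N-haloamide anion to an isocyanate and a halide ion.

So the ring carbon C4 has to change partners, from C5 to N7, and the chlorine has to leave N7. How high is the saddle point of that change? And when one of us says "the barrier", which number is meant? Does it move with the kind of energy, with the level, with the medium? We had better fix our terms before we write anything down. Energies are given in electronic energy at ωB97M-V/def2-TZVP//B3LYP-D3(BJ)/ma-def2-SVP (with p functions on hydrogen) in a conductor-like polarizable continuum model of water and a barrier is counted from the reactant at its lowest located minimum, unless something else is named; the geometries were optimised in that medium too.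

On those terms, the calculation assigns this step a 23.9 kcal/mol barrier in electronic energy above the reactant at its lowest located minimum at ωB97M-V/def2-TZVP//B3LYP-D3(BJ)/ma-def2-SVP (with p functions on hydrogen) in a conductor-like polarizable continuum model of water.

Now we walk along the kinds of energy, one line on the board for each. Zero-point energy is the vibrational energy that a molecule keeps even in its lowest vibrational state. Taking that term on board, we reach a 22.1 kcal/mol barrier in electronic energy with zero-point energy above the reactant at its lowest located minimum at ωB97M-V/def2-TZVP//B3LYP-D3(BJ)/ma-def2-SVP (with p functions on hydrogen) in a conductor-like polarizable continuum model of water. The next line carries a 22.4 kcal/mol barrier in enthalpy above the reactant at its lowest located minimum at ωB97M-V/def2-TZVP//B3LYP-D3(BJ)/ma-def2-SVP (with p functions on hydrogen) in a conductor-like polarizable continuum model of water. Then we write down a 21.5 kcal/mol barrier in free energy (harmonic, 1 atm) above the reactant at its lowest located minimum at ωB97M-V/def2-TZVP//B3LYP-D3(BJ)/ma-def2-SVP (with p functions on hydrogen) in a conductor-like polarizable continuum model of water. Changing the treatment of the low modes gives a 21.6 kcal/mol barrier in free energy (low modes after Grimme, 1 atm) above the reactant at its lowest located minimum at ωB97M-V/def2-TZVP//B3LYP-D3(BJ)/ma-def2-SVP (with p functions on hydrogen) in a conductor-like polarizable continuum model of water. Moving the standard state leaves us with a 21.5 kcal/mol barrier in free energy (harmonic, 1 M) above the reactant at its lowest located minimum at ωB97M-V/def2-TZVP//B3LYP-D3(BJ)/ma-def2-SVP (with p functions on hydrogen) in a conductor-like polarizable continuum model of water. Its partner line carries a 21.6 kcal/mol barrier in free energy (low modes after Grimme, 1 M) above the reactant at its lowest located minimum at ωB97M-V/def2-TZVP//B3LYP-D3(BJ)/ma-def2-SVP (with p functions on hydrogen) in a conductor-like polarizable continuum model of water.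

Let us keep the structures as they are and change only the method. Level after level on the same structures (the saddle point and the minima on both sides, from B3LYP-D3(BJ)/ma-def2-SVP (with p functions on hydrogen)), the barrier in electronic energy above the reactant at its lowest located minimum in a conductor-like polarizable continuum model of water reads 16.9 kcal/mol at B3LYP-D3(BJ)/ma-def2-SVP (with p functions on hydrogen), 22.4 kcal/mol at PBE0-D3(BJ)/def2-TZVP, 23.1 kcal/mol at ωB97X-D/def2-TZVP and 23.9 kcal/mol at ωB97M-V/def2-TZVP.

The medium comes last, and we have three entries for it. For the first of them, the barrier, counted from the reactant at its lowest located minimum, falls by 9.3 kcal/mol on the way from the gas phase into a conductor-like polarizable continuum model of dichloromethane, at B3LYP-D3(BJ)/ma-def2-SVP (with p functions on hydrogen), both on the geometries optimised in a conductor-like polarizable continuum model of water, in electronic energy. For the second, the barrier, counted from the reactant at its lowest located minimum, falls by 10.7 kcal/mol on the way from the gas phase into a conductor-like polarizable continuum model of acetonitrile, at B3LYP-D3(BJ)/ma-def2-SVP (with p functions on hydrogen), both on the geometries optimised in a conductor-like polarizable continuum model of water, in electronic energy. For the third, the medium of our geometries, the barrier, counted from the reactant at its lowest located minimum, falls by 10.9 kcal/mol on the way from the gas phase into a conductor-like polarizable continuum model of water, at B3LYP-D3(BJ)/ma-def2-SVP (with p functions on hydrogen), both on the geometries optimised in a conductor-like polarizable continuum model of water, in electronic energy.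

Where does the step lead? It has a reaction energy that comes to -45.5 kcal/mol in electronic energy between the minima at the two ends of the path at B3LYP-D3(BJ)/ma-def2-SVP (with p functions on hydrogen) in a conductor-like polarizable continuum model of water. It also has a reaction energy that comes to -38.7 kcal/mol in electronic energy between the minima at the two ends of the path at ωB97M-V/def2-TZVP//B3LYP-D3(BJ)/ma-def2-SVP (with p functions on hydrogen) in a conductor-like polarizable continuum model of water.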